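In `C[Se@:6](=[O:2])[C@:7]1(c2c(F)c(F)c(F)c(F)c2F)CCC[CH2:9]1>>C[Se:6][OH:2].Fc1c(F)c(F)c([C:7]2=[CH:9]CCC2)c(F)c1F`, H9-O2 forms, while H9-C9 and C7-Se6 break. The step drawn here, read from left to right, is a selenoxide syn elimination.

What is the molecule on the left? It is a selenoxide. Se6 carries a methyl group, a double bond to O2 and a single bond to C7. C7 is a member of a saturated ring of five carbon atoms, and it also bears a pentafluorophenyl group, a benzene ring with fluorine on each of its five remaining positions. Se6 is drawn as a stereocentre; C7 has a stereo mark only because the label on C9 tells its two ring arms apart.

What lies next to C7? It has no hydrogen of its own. Its four partners are Se6, the attached carbon of the pentafluorophenyl group, C9, and a ring methylene on the side away from C9 in the drawing. C9 is a ring methylene as well, and it carries H9 and a second hydrogen.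

What stands on the right? There are two separate molecules. One is a selenenic acid, in which Se6 bears a methyl group and O2, and O2 bears the former H9. The other is a cyclopentene with the pentafluorophenyl group on C7 and a single hydrogen on C9.

How do the other bonds between the reacting atoms read? C9-C7 rises to a double bond, and Se6-O2 drops to a single bond. Se6 is not a stereocentre on the right. At the transition state, Se6, O2, H9, C9 and C7 form a ring of five atoms.

Reaction energies are differences between the separate, relaxed molecules of the two sides; electronic energies in the gas phase are used throughout; one set of geometries, optimised at B3LYP-D3(BJ)/def2-SVP, serves both levels. From M06-2X/def2-TZVP to ωB97M-V/def2-TZVP this step's reaction energy goes from -6.3 kcal/mol to -4.4 kcal/mol, a shift of +1.9 kcal/mol. In this class, with 99 steps counted, shifts run from +0.6 kcal/mol to +1.4 kcal/mol in eight cases of ten, with a median of +1.0 kcal/mol; this step is among those counted and lies over that span. With a further step of this class in hand, the class's rule gives its reaction energy at ωB97M-V/def2-TZVP as the one at M06-2X/def2-TZVP plus 1.0 kcal/mol, with a margin of 0.4 kcal/mol, as far as that span reaches from the median; that margin is on the change of level alone. On this step: -6.3 kcal/mol plus 1.0 kcal/mol gives -5.3 kcal/mol; at ωB97M-V/def2-TZVP the calculation gives -4.4 kcal/mol, 0.9 kcal/mol away, outside the margin.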